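`C[C:4](C)=[CH:1][C:6](=[O:3])[NH:7]N`

Two methyl groups sit on C4 and one hydrogen on C1 in the step drawn as `C[C:4](C)=[CH:1][C:6](=[O:3])[NH:7]N>>C[C:4](C)([CH:1]=[C:6]=[O:3])[NH:7]N`. What is called its class here: steps of two public data sets, computed anew, whose bonds form, break and change in order between the same elements and in the same pattern as this one's.

The reactant is an acyl hydrazide of an unsaturated acid. C6 is its carbonyl carbon, bonded to O3, N7 and C1. C1 bears one hydrogen and is joined to C4 by a carbon-carbon double bond. C4 bears the two methyl groups and no hydrogen. N7 bears one hydrogen and a terminal amino group, whose nitrogen carries no label and stays bonded to N7 on both sides of the arrow. Reactant and product are isomers: no atom enters or leaves, and no hydrogen changes its place as drawn.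

C1 stands between the two carbons that exchange N7. N7-C6 breaks and N7-C4 forms. In the same step, C4-C1 drops to a single bond and C6-C1 rises to a double bond. C6-O3 is drawn double on both sides of the arrow. At the saddle point, four of the five labelled atoms, C1, C4, C6 and N7, form a ring, and C6-O3 lies outside it.

What is new in the product is a ketene unit, with C1, C6 and O3 in a row, and a new bond that gives C4 the hydrazine nitrogen N7 beside its two methyl groups.

Barriers from the minimum at the reactant end of the path, in electronic energy, in the gas phase, on geometries optimised at B3LYP-D3(BJ)/def2-SVP. This step's barrier is 55.8 kcal/mol at B3LYP/def2-SVP and 54.4 kcal/mol at B3LYP-D3(BJ)/def2-SVP: it moves by -1.4 kcal/mol. Among the 181 steps of its class computed alike the median move is -0.4 kcal/mol; between -1.1 kcal/mol and +0.1 kcal/mol lie eight of ten: this step lies under the lower end of that span. The class's median move, -0.4 kcal/mol, is small: what counts on a next step of this class computed alike is the allowance: the barrier at B3LYP/def2-SVP with the median added came within 0.7 kcal/mol of the barrier at B3LYP-D3(BJ)/def2-SVP in eight of ten or more of these steps. For this step the sum did not come within the allowance: 55.4 kcal/mol, 1.0 kcal/mol from its barrier at B3LYP-D3(BJ)/def2-SVP; without the median added the miss is 1.4 kcal/mol; this step is one of the 181 steps counted.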